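`[Pd+:3]([c:6]1ccc(-c2[nH]c(=S)[nH]c(=O)c2C#N)cc1)(<-[P:5](C)(C)c1ccccc1)<-[OH:2][B-:4]1([c:1]2ccc(F)cc2)OCCO1>>[Pd:3]([c:6]1ccc(-c2[nH]c(=S)[nH]c(=O)c2C#N)cc1)(<-[P:5](C)(C)c1ccccc1)([c:1]1ccc(F)cc1)<-[OH:2][B:4]1OCCO1` At the far end of the structure sits a pyrimidine ring whose members include a thione carbon, a carbonyl carbon and ring nitrogens that each carry hydrogen. A nitrile hangs on the ring carbon beside the carbonyl, and the neighbouring ring carbon joins a para-phenylene group. The opposite carbon of that phenylene, C6, is bonded to the metal, Pd3, which bears a positive charge in the drawing. Pd3 carries dimethylphenylphosphine through P5. The last drawn contact on the metal is O2, a hydroxyl oxygen that gives its electrons to Pd3 and is bonded to B4. This boron bears a negative charge. Besides O2, it holds the oxygens of a ring closed by an ethane bridge and C1 of a para-fluorophenyl group, and that fluorophenyl group is the one that moves. What happens here is a transmetalation from a bound boronate. Pd3-C1 forms and C1-B4 breaks. This is one step of the cycle, from a complex taken as formed.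

The drawing leaves the geometry open. How do the groups sit around the metal as the aryl group crosses? Around Pd3, C1 faces P5 and O2 faces C6 at the transition state. How far has the transfer advanced at the saddle point? At the transition state Pd3-C1 comes to 2.13 Å; it is 2.31 Å in the form it leaves and 2.04 Å in the form it reaches. C1-B4 goes from 1.65 Å in the form it leaves to 2.04 Å at the transition state. How does the angle at the metal open? At the transition state the angle C1-Pd3-O2 comes to 79°; it is 68° in the form it leaves and 90° in the form it reaches. What becomes of the boron centre as its aryl group departs? At the transition state the sum of the three oxygen-boron-oxygen angles at B4 comes to 345°; it is 328° in the form it leaves and 360° in the form it reaches. B4-O2 moves from 1.54 Å through 1.46 Å at the transition state to 1.39 Å. How do the other contacts of the metal respond? Pd3-P5 moves from 2.23 Å through 2.30 Å at the transition state to 2.36 Å. In the form it leaves Pd3-O2 is 2.12 Å, at the transition state 2.15 Å.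

How much energy does the passage cost in each direction? The medium is the gas phase, the energy electronic, the zero the starting minimum. The level is a learned one: OrbMol v2, a neural network potential that copies ωB97M-V/def2-TZVPD; only one starting conformer was followed. The profile holds a climb of 10.9 kcal/mol to the saddle point and a return barrier of 12.5 kcal/mol. The end lies 1.6 kcal/mol below the start.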